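Start with the diene, `CC[C:7]([C:8](C)=[CH2:2])=[CH2:3]`, and read its substituents. C2 and C3 are the two methylene ends, and each carries only hydrogens. C2 is joined to C8, which bears a methyl group. C3 is joined to C7, which bears an ethyl group. So you have alkyl groups on both inner carbons and none on the ends. The partner is formaldehyde, `[CH2:6]=[O:5]`, with its carbon C6 and its oxygen O5.

What can these two molecules do? Each diene end must take one end of the carbonyl group, and a six-membered ring with one oxygen in it closes. That can happen in two ways. On path 1, `CC[C:7]([C:8](C)=[CH2:2])=[CH2:3].[CH2:6]=[O:5]>>CC[C:7]1=[C:8](C)[CH2:2][CH2:6][O:5][CH2:3]1`, C2-C6 forms and C3-O5 forms, giving `CCC1=C(C)CCOC1`. On path 2, `CC[C:7]([C:8](C)=[CH2:2])=[CH2:3].[CH2:6]=[O:5]>>CC[C:7]1=[C:8](C)[CH2:2][O:5][CH2:6][CH2:3]1`, C3-C6 forms and C2-O5 forms, giving `CC[C:7]1=[C:8](C)[CH2:2][O:5][CH2:6][CH2:3]1`. The remaining changes are common to both paths: C7-C8 rises to a double bond, C2-C8 and C3-C7 drop to single bonds, and C6-O5 drops to a single bond.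

Which way would you bet, from the drawings alone? The forecaster reasoned that formaldehyde would be an electron-poor partner with its carbon as the electrophilic end. It reasoned that this carbon should seek the more nucleophilic diene end. The forecaster thought that an alkyl group on an inner carbon would activate mainly the adjacent end, and that the two ends would be activated almost equally here. It judged that ethyl would be only marginally a better donor than methyl. It also expected no meaningful penalty on either path, because the alkyl groups stand on the inner carbons and formaldehyde carries only hydrogens. The forecaster expected that the two barriers would be essentially coincident.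

Barriers are counted from the separated molecules; unless something else is named they are given in electronic energy, in the gas phase, at ωB97M-V/def2-TZVP//B3LYP-D3(BJ)/def2-SVP. On the barriers themselves, the blind forecast that the two barriers would come out about the same holds: the barrier in electronic energy above the separated molecules at ωB97M-V/def2-TZVP//B3LYP-D3(BJ)/def2-SVP in the gas phase on path 2, 22.6 kcal/mol, and that on path 1, 22.3 kcal/mol, are about the same.

How far apart are they? The barrier in electronic energy above the separated molecules at ωB97M-V/def2-TZVP//B3LYP-D3(BJ)/def2-SVP in the gas phase of path 1 and that of path 2 lie 0.3 kcal/mol apart, which counts as about the same. Path 1 and path 2 lie too close to name a winner.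

Now look at the top of each climb. What do the forming bonds look like there? The optimised structures have C2-C6 at 2.01 Å and C3-O5 at 2.10 Å at the transition state of path 1, and C3-C6 at 2.00 Å and C2-O5 at 2.11 Å at the transition state of path 2.

How far has each bond come? The bond orders are of Wiberg's kind, in the IAO basis, at B3LYP-D3(BJ)/def2-SVP. C2-C6 is further along than C3-O5 at the transition state of path 1, and at the transition state of path 2, C2-O5 is less advanced than C3-C6. Set the two paths side by side, and the two paths are about the same in the mean share of their change in bond order that the two forming bonds have made and the synchronicity, all at the transition state.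

Where does the saddle point sit between the two sides of the reaction? The transition state is central in both paths.

And the products? The reaction energy in electronic energy between the separate, relaxed molecules of the two sides at ωB97M-V/def2-TZVP//B3LYP-D3(BJ)/def2-SVP in the gas phase on path 2, -32.4 kcal/mol, and that on path 1, -32.5 kcal/mol, are about the same.

What do the barriers look like at the geometry's own level? The barrier in electronic energy above the separated molecules at B3LYP-D3(BJ)/def2-SVP in the gas phase on path 2, 16.7 kcal/mol, and that on path 1, 16.0 kcal/mol, are about the same.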